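Which bonds change in `C[C:3]#[CH:6].CC(C)(C)[S:4][OH:1]>>CC(C)(C)[S@:4](/[CH:6]=[CH:3]/C)=[O:1]`, how high is its barrier, and what should I allow for on a next step like it?

Two bonds have to form, C3-H1 and C6-S4, and one has to break, O1-H1. As drawn, from left to right, this step is a syn addition of a sulfenic acid to an alkyne over five centres, giving the vinyl sulfoxide. The alkyne is propyne, `[CH:6]#[C:3]C`: C6 is its terminal carbon and bears a hydrogen, C3 bears the methyl group, and a triple bond joins them. The acid is `CC(C)(C)[S:4][OH:1]`: S4 bears a tert-butyl group and O1, and O1 bears H1. In the product C3-C6 is a double bond, with the methyl group and S4 trans across it as drawn; C3 now bears the former H1, C6 bears S4, and O1 is doubly bonded to S4, a stereocentre as drawn.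

Gas phase, electronic energies, barriers from the separated molecules; the geometries come from B3LYP-D3(BJ)/def2-SVP. This step's barrier reads 11.5 kcal/mol at B3LYP-D3(BJ)/def2-SVP and 13.3 kcal/mol at B3LYP-D3(BJ)/def2-TZVP, a move by +1.8 kcal/mol. In its class the 338 steps computed alike have a median move of +1.7 kcal/mol; eight of ten are found in the span from +1.2 kcal/mol to +2.8 kcal/mol: this step lies inside that span. For a next step of this class computed alike, add the class's median to its barrier at B3LYP-D3(BJ)/def2-SVP and allow 1.1 kcal/mol either way for the barrier at B3LYP-D3(BJ)/def2-TZVP: in eight of ten cases or more a counted step stayed within the allowance. The bare distance between this step's two barriers is 1.8 kcal/mol; once the median is added the distance is 0.1 kcal/mol (the sum: 13.2 kcal/mol): within the allowance. This step belongs to the 338 steps counted.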